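The reactant `C[C:5]1=[C:1](C(C)C)[CH2:2][S:4](=O)(=O)[CH2:6]1` is a five-membered ring that holds one sulfur atom bearing two oxygens. An isopropyl group sits on C1 and a methyl group on C5, and these two carbons share the ring double bond. Two methylene carbons link that double bond to sulfur: C2 is bonded to C1 and S4, and C6 is bonded to C5 and S4. The two oxygens stay on S4 and leave with it. The products are the diene `[CH2:6]=[C:5](C)[C:1](=[CH2:2])C(C)C` and sulfur dioxide `O=[S:4]=O`. Read off the drawn structures, C2-S4 and C6-S4 break. C1-C5 drops to a single bond, C2-C1 rises to a double bond, and C5-C6 rises to a double bond. C2, C1, C5 and C6 thus make up the four-carbon backbone of the diene.

The forecaster reasoned that both carbon-sulfur bonds would break in one concerted event through a single transition state. The forecaster pictured a transition state with both of these bonds stretched and the new pi bonds partly formed; it concluded that this point would lie midway between reactant and product. The forecaster argued that the isopropyl group on C1 would be a slightly better electron donor than the methyl group on C5, and, probably mistakenly, that it would better stabilize partial positive character at the carbon end of the breaking bond (positive charge at C2 would be shared with C5, not with C1, the middle carbon of the allyl unit). The forecaster concluded that C2-S4 should therefore lengthen ahead of C6-S4. The forecaster thought the carbon-sulfur bonds fairly strong. Sulfur dioxide should gain in bonding as it departs, and that gain should keep the barrier from being excessive. Alkyl groups on the internal diene carbons should help somewhat, while the forced twist of the product diene should hold that benefit back.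

Energies enter from here on: unless something else is named, an energy here is an electronic energy at B3LYP-D3(BJ)/def2-SVP in the gas phase, and a barrier is counted from the minimum at the reactant end of the path. For the bonds, by bond order is meant the Wiberg bond order in the IAO basis, by charge the IAO charge. The path comes next, from the reactant end. The blind forecast that the path would run in one stage holds: the path has a single stage.

On the climb, the atoms to look at are S4 and its two carbon neighbours, C2 and C6. At 50% of the stretch of the path in which the bonds change the electronic energy at B3LYP-D3(BJ)/def2-SVP in the gas phase is 21.2 kcal/mol above the minimum at the reactant end of the path, with C2-S4 at 2.34 Å (bond order 0.35), C6-S4 at 2.23 Å (0.41). Where does the transition state lie? The transition state comes at 53% of the stretch of the path in which the bonds change. The calculation gives the step a 21.3 kcal/mol barrier in electronic energy above the minimum at the reactant end of the path at B3LYP-D3(BJ)/def2-SVP in the gas phase. Beside it stands a 35.8 kcal/mol barrier in electronic energy above the minimum at the reactant end of the path at ωB97M-V/def2-TZVP//B3LYP-D3(BJ)/def2-SVP in the gas phase. As for the height, the blind forecast of 34.0 kcal/mol for the barrier in electronic energy above the minimum at the reactant end of the path at B3LYP-D3(BJ)/def2-SVP in the gas phase came out 12.7 kcal/mol too high. The blind forecast that the transition state would be central holds: judged by how far the bond changes have come, the transition state is central.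

How do the two breaking bonds compare in timing? C2-S4 is half changed at 47% of the stretch of the path in which the bonds change, and C6-S4 is half changed at 50% of that stretch. At the transition state, C2-S4 and C6-S4 are about equally far along. On the sequence, the blind forecast that C2-S4 would change before C6-S4 along the path does not hold: along the path C2-S4 and C6-S4 change together.

Past the saddle point, the same pair of bonds comes back into view on the descent toward the diene and sulfur dioxide. At 74% of the stretch of the path in which the bonds change the electronic energy at B3LYP-D3(BJ)/def2-SVP in the gas phase is 17.6 kcal/mol above the minimum at the reactant end of the path, with C2-S4 at 2.57 Å (bond order 0.15), C6-S4 at 2.49 Å (0.19).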